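`O=[C:9]1[CH2:4]/[C:2](=C\c2ccccn2)[O:8]1`

C9 carries the carbonyl oxygen and is bonded to the ring oxygen O8 and to the methylene carbon C4. C2 sits between C4 and O8 and carries an exocyclic double bond to a carbon that bears a pyridine ring, attached next to the ring nitrogen. The lactone ring as drawn has four atoms. The step as drawn: `O=[C:9]1[CH2:4]/[C:2](=C\c2ccccn2)[O:8]1>>O=[C:9]=[O:8].C(c1ccccn1)=[C:2]=[CH2:4]`. The step drawn here, read from left to right, is a loss of carbon dioxide from a 4-alkylidene beta-lactone to an allene. Two bonds break, C4-C9 and O8-C2. C4-C2 rises to a double bond in the allene, and C9-O8 rises to a double bond in carbon dioxide.

From the structures alone, the forecaster reasoned that carbon dioxide would be a very good leaving fragment and that the pyridine ring would stabilize the developing allene. It expected the exocyclic double bond to bring C2 closer to its cumulated geometry, and both effects should keep the barrier down. On timing, the forecaster reasoned that stretching C4-C9 would give C9 acylium-like character and spread allyl-anion character from C4 toward the pyridine ring. Stretching O8-C2 would instead leave poorly stabilized vinyl-cation character on C2. C4-C9 should therefore change before O8-C2. The forecaster assumed one continuous motion with no intermediate, so the path would run in one stage. It expected a central transition state, roughly midway along the path.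

Now the calculation. Unless something else is named, an energy here is an electronic energy at B3LYP-D3(BJ)/def2-SVP in the gas phase, and a barrier is counted from the minimum at the reactant end of the path. The bond orders are of Wiberg's kind, in the IAO basis. The bonds to watch are C4-C9 and O8-C2: at 22% of the stretch of the path in which the bonds change the electronic energy at B3LYP-D3(BJ)/def2-SVP in the gas phase is 27.7 kcal/mol above the minimum at the reactant end of the path, with C4-C9 at 1.56 Å (bond order 0.90), O8-C2 at 1.79 Å (0.74).

Where does the transition state lie? The transition state comes at 58% of the stretch of the path in which the bonds change. The blind forecast that the transition state would be central does not hold: judged by how far the bond changes have come at the transition state, 61% on average (under 40% early, over 60% late), the transition state is late; the per cent of the stretch says where it lies on the way, which is another measure.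

How high is the top? One number is a 54.6 kcal/mol barrier in electronic energy above the minimum at the reactant end of the path at ωB97M-V/def2-TZVP//B3LYP-D3(BJ)/def2-SVP in the gas phase. The path's own number is a 51.8 kcal/mol barrier in electronic energy above the minimum at the reactant end of the path at B3LYP-D3(BJ)/def2-SVP in the gas phase. The blind forecast of 31.0 kcal/mol for the barrier in electronic energy above the minimum at the reactant end of the path at B3LYP-D3(BJ)/def2-SVP in the gas phase lies 20.8 kcal/mol under the calculated value.

Do C4-C9 and O8-C2 change together or one after the other? The blind forecast that C4-C9 would change before O8-C2 along the path does not hold: along the path C4-C9 lags behind O8-C2. O8-C2 is half changed at 42% of the stretch of the path in which the bonds change, and C4-C9 is half changed at 62% of that stretch. As for the shape of the profile, the blind forecast that the path would run in one stage holds: the path has a single stage.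

Back to C4-C9 and O8-C2: at 78% of the stretch of the path in which the bonds change the electronic energy at B3LYP-D3(BJ)/def2-SVP in the gas phase is 41.6 kcal/mol above the minimum at the reactant end of the path, with C4-C9 at 2.00 Å (bond order 0.24), O8-C2 at 2.27 Å (0.04).

At 78% of that stretch the path is not yet at its end: the energy there lies 40.7 kcal/mol above the minimum at the product end of the path. The calculation gives a reaction energy of 0.9 kcal/mol in electronic energy between the minima at the two ends of the path at B3LYP-D3(BJ)/def2-SVP in the gas phase.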